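`C[N:5]([CH3:9])[CH2:4][O:7]N`

A ring of four reacting atoms, N5, C4, O7 and C9, stands at the saddle point of this step: `C[N:5]([CH3:9])[CH2:4][O:7]N>>C[N:5]=[CH2:4].N[O:7][CH3:9]`. The bonds that change in this step: a carbon-oxygen bond forms, a carbon-nitrogen bond breaks, a carbon-oxygen bond breaks and a carbon-nitrogen single bond becomes a double bond; the members of its class, steps that start from one molecule, drawn from two public data sets and recomputed here, share this pattern. The class takes in which changing bonds share an atom and leaves out all else in a structure; in size the members go up to 10 non-hydrogen atoms. The reactant `C[N:5]([CH3:9])[CH2:4][O:7]N` is an open-chain molecule in which a tertiary amine nitrogen is linked through a methylene carbon and an oxygen to a terminal amino group. N5 is the tertiary amine nitrogen: it bears an unlabelled methyl group, the methyl carbon C9 and the methylene carbon C4. C4 carries two hydrogens and joins N5 to O7. O7 is bonded to C4 and to the nitrogen of the amino group. C9 carries three hydrogens, and N5 is its one bonded heavy atom in the reactant. In the step, C9-N5 breaks and C9-O7 forms. C4-O7 breaks, and C4-N5 rises to a double bond. One molecule gives two. The product `[CH2:4]=[N:5]C` is an imine whose new double bond joins N5, now bearing one methyl group, to C4, a methylene end. The product `[CH3:9][O:7]N` is the methyl ether of hydroxylamine: its new bond gives O7 the methyl group of C9 beside the amino group. In this class one molecule passes through the saddle point; its barriers here are measured from the minimum at the reactant end of the path, at B3LYP-D3(BJ)/def2-SVP, on that level's own geometries and harmonic frequencies, the gas ideal at 1 atm, 298.15 K. To reach a free energy of activation the electronic barrier is corrected for zero-point energy, for thermal enthalpy and, through minus the temperature times its change, for entropy. The electronic barrier of this step, 87.4 kcal/mol, becomes 83.0 kcal/mol in free energy: the correction amounts to -4.4 kcal/mol. The entropy term alone comes to -0.7 kcal/mol: a single molecule keeps its translation and nearly all its rotation on the way to the saddle point. -2.9 kcal/mol is the median correction over 134 of the class's steps, and -4.4 kcal/mol to -1.5 kcal/mol holds four in five of them; the step told here lies at the lower end of that range. To estimate a further step of this class, take 2.9 kcal/mol off its electronic barrier and expect to be within 1.5 kcal/mol, as for at least four in five counted steps. 87.4 kcal/mol less 2.9 kcal/mol leaves 84.5 kcal/mol; computed: 83.0 kcal/mol; the gap, 1.5 kcal/mol, lies inside the margin.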